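How far apart do the two kinds of energy put the barrier of this step, and what margin do I keep on a further step of its class?

The ring of atoms in which the bonds change comes from this reaction: `C#[C:1][CH2:7][OH:6].C=[C:5]=[O:2]>>[O:6]=[CH2:7].C#[C:1][C:5](=C)[OH:2]`. A carbon-carbon bond forms, a hydrogen-oxygen bond forms, a carbon-carbon bond breaks, a hydrogen-oxygen bond breaks, a carbon-oxygen single bond becomes a double bond and a carbon-oxygen double bond becomes a single bond: this step and the other members of its class, steps that start from two molecules, taken from a public data set and computed anew, share this pattern of bonds. The sorting looks at the changing bonds and at which of them share an atom, at nothing beyond in the molecules; the members hold up to 10 non-hydrogen atoms.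

At the saddle point, the ring of reacting atoms has six members: C1, C7, O6, H6, O2 and C5. The first molecule is propargyl alcohol. Its terminal alkyne carbon bears one hydrogen and is triply bonded to C1, which has no hydrogen. C1 is singly bonded to the methylene carbon C7, and C7 carries the hydroxyl oxygen O6, with H6 on O6. The second molecule is ketene: its central carbon C5 has one double bond to O2 and another to an unlabelled methylene end.

On the alcohol side, C7-C1 breaks and O6-H6 breaks, while C7-O6 rises to a double bond. C7, with its two hydrogens, and O6 leave as formaldehyde. On the ketene side, C1-C5 forms, H6-O2 forms, and C5-O2 drops to a single bond. The new larger molecule is an enol: C5 now bears the alkynyl carbon C1 and a hydroxyl group made of O2 and the former H6, and keeps its methylene end.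

Measured from the separated molecules, the two barriers share one level, B3LYP-D3(BJ)/def2-SVP, which also gave geometries and harmonic frequencies; each gas counts as ideal, 1 atm, 298.15 K; in this class two molecules meet at the saddle point. A Gibbs free energy of activation adds to the electronic barrier the changes in zero-point energy, thermal enthalpy and, times minus the temperature, entropy. The electronic barrier of this step, 30.8 kcal/mol, becomes 42.3 kcal/mol in free energy: the correction amounts to +11.5 kcal/mol. The entropy term alone comes to +12.9 kcal/mol: at the saddle point two molecules move as one unit, and free motion has turned into vibration. 109 of this class's steps give a median correction of +10.8 kcal/mol; their middle four fifths span +9.4 kcal/mol to +12.7 kcal/mol; the step told here lies inside that range. The rule to carry over: electronic barrier plus 10.8 kcal/mol gives the barrier in free energy, within 1.9 kcal/mol for at least four in five counted steps. Checked on this step itself: 41.6 kcal/mol from the rule, 42.3 kcal/mol from the calculation, a distance of 0.7 kcal/mol, inside the margin. B3LYP-D3(BJ)/def2-SVP puts this step's electronic barrier too low: on the same geometries ωB97M-V/def2-TZVP gives 43.2 kcal/mol.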